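Question: which bonds have to be made and broken in `C=CC[N+:3](=[CH2:4])[O-:6].CO[C:2]#[CH:9]>>C=CC[N:3]1[CH2:4][C:2](OC)=[CH:9][O:6]1`, and what is to be allowed for on the barrier of such a step?

As drawn, from left to right, this step is a 1,3-dipolar cycloaddition of a nitrone to an alkyne.

Answer: C4-C2 and O6-C9 have to be made, so two bonds form. No bond breaks as drawn. C4-N3 drops to a single bond, and C2-C9, a triple bond in the alkyne, drops to a double bond. N3-O6 is drawn as a single bond on both sides.

The nitrone `C=CC[N+:3](=[CH2:4])[O-:6]` brings three of the labelled atoms. N3 carries the formal positive charge and has three neighbours: O6, the methylene carbon C4 through a double bond, and an allyl group through a single bond. O6 carries the formal negative charge and has N3 as its one neighbour. C4 bears two hydrogens. The carbon-carbon double bond of the allyl group stands apart from the labelled atoms and is drawn unchanged in the product.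

The alkyne `[CH:9]#[C:2]OC` brings the other two. C2 bears a methoxy group through its oxygen, and C9 bears one hydrogen. The methylene carbon of the nitrone thus joins the methoxy-bearing carbon of the alkyne, and the oxygen of the nitrone joins the hydrogen-bearing carbon.

At the saddle point the reacting atoms form a ring of five atoms.

The product `C=CCN1CC(OC)=CO1` is neutral as drawn and holds a new five-membered ring, with a carbon-carbon double bond inside it and the allyl group on its nitrogen.

Geometries from B3LYP-D3(BJ)/def2-SVP; on them electronic energies in the gas phase, barriers from the separated molecules. -1.2 kcal/mol: by so much this step's barrier moves from M06-2X/def2-TZVP, 14.8 kcal/mol, to ωB97M-V/def2-TZVP, 13.6 kcal/mol. Among the 194 steps of its class computed alike the median move is -1.2 kcal/mol; between -1.9 kcal/mol and -0.8 kcal/mol lie eight of ten: this step lies inside that span. For a next step of this class computed alike: add the class's median to the barrier at M06-2X/def2-TZVP and allow for 0.7 kcal/mol: so near the sum came to the barrier at ωB97M-V/def2-TZVP in eight of ten or more of these steps. For this step too the sum came within the allowance: 13.6 kcal/mol, 0.0 kcal/mol from its barrier at ωB97M-V/def2-TZVP.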